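Two groups stand at the reacting atoms of `N#CC[N:2]=[N+:9]=[N-:1].NC(=O)[CH:5]=[CH2:7]>>N#CC[N:2]1[N:9]=[N:1][C@H:5](C(N)=O)[CH2:7]1`: a methylene carrying a cyano group is bonded to N2, the substituted end of the azide, and a carboxamide group is bonded to C5 of the alkene, whose other carbon, C7, is an unsubstituted methylene end. The step drawn here, read from left to right, is a 1,3-dipolar cycloaddition of an azide to an alkene. On the left are two separate molecules. The azide `N#CC[N:2]=[N+:9]=[N-:1]` has its three nitrogens in an open chain from N2 through N9 to N1, with a formal positive charge on N9 and a formal negative charge on N1. The alkene `NC(=O)[CH:5]=[CH2:7]` has a double bond joining C5 and C7, and C5 also carries one hydrogen. On the right is one molecule, `N#CC[N:2]1[N:9]=[N:1][C@H:5](C(N)=O)[CH2:7]1`, with a five-membered ring made of N2, N9, N1, C5 and C7 and with no formal charges. N2-C7 forms, and this new bond joins the substituted nitrogen to the methylene end. N1-C5 forms as well, and this new bond joins the terminal nitrogen to the carbon bearing the amide. N2-N9 drops to a single bond, and C7-C5 drops to a single bond. No pair of atoms bonded on the left comes apart on the right. C5 is drawn as a stereocentre in the product. Both levels are run on one set of geometries, from B3LYP-D3(BJ)/def2-SVP; electronic energies in the gas phase are used throughout; a reaction energy is the difference between the separate, relaxed molecules of the two sides. From M06-2X/def2-TZVP to ωB97M-V/def2-TZVP this step's reaction energy goes from -32.4 kcal/mol to -35.3 kcal/mol, a shift of -2.9 kcal/mol. Over 636 counted steps of this class, shifts run from -4.0 kcal/mol to -2.8 kcal/mol in eight cases of ten, with a median of -3.4 kcal/mol; this step is among those counted and lies inside that span. For a further step in this class, take 3.4 kcal/mol off the value at M06-2X/def2-TZVP, and the result estimates its reaction energy at ωB97M-V/def2-TZVP; the margin is 0.6 kcal/mol (how far the span above reaches from its median); what the margin covers is the shift's spread among the counted steps, not the error of either level. Worked on this step, -32.4 kcal/mol less 3.4 kcal/mol makes -35.8 kcal/mol; the calculation at ωB97M-V/def2-TZVP has -35.3 kcal/mol; the difference, 0.5 kcal/mol, is inside the margin.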